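Let us put the step on the board: `CCS/[CH:7]=[CH:9]/[CH:6]=[CH2:5].CC(=O)OC[CH:8]=[O:3]>>CCS[C@@H:7]1[CH:9]=[CH:6][CH2:5][O:3][C@@H:8]1COC(C)=O`. We begin with what sits where. The ethylthio group is attached through sulfur to C7, one terminus of the four-carbon chain of `[CH2:5]=[CH:6]/[CH:9]=[CH:7]/SCC`, and the other terminus, C5, is a bare methylene end. In `CC(=O)OC[CH:8]=[O:3]` the acetoxymethyl group stands on C8, the aldehyde carbon, and O3 is the aldehyde oxygen. In the product, sulfur is still on C7, the acetoxymethyl group is still on C8, and these two carbons are neighbours.

Now we read off the bond changes. C7-C8 forms and C5-O3 forms. C8-O3 drops to a single bond. C7-C9 drops to a single bond, C6-C5 drops to a single bond, and C9-C6 rises to a double bond. The product is a six-membered ring holding one oxygen. The step drawn here, read from left to right, is a hetero-Diels-Alder reaction of a diene with a heterodienophile. The saddle point between the two ends is endo, with acetoxymethyl as the reference group.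

How high does that saddle point stand? And how far does the number move when we compute the energy of the very same structures another way?

We fix our convention on the board: the level is ωB97M-V/def2-TZVP//B3LYP-D3(BJ)/def2-SVP in the gas phase, the energies are given in electronic energy and a barrier is counted from the separated molecules, unless something else is named. This saddle point carries a barrier of 24.3 kcal/mol at ωB97M-V/def2-TZVP//B3LYP-D3(BJ)/def2-SVP in the gas phase, in electronic energy, above the separated molecules.

Now we hold the structures still and change the way the energy is computed. With the saddle point and the minima on both sides kept as optimised at B3LYP-D3(BJ)/def2-SVP, the barrier in electronic energy above the separated molecules in the gas phase comes to 17.2 kcal/mol at B3LYP-D3(BJ)/def2-SVP, 23.1 kcal/mol at B3LYP-D3(BJ)/def2-TZVP, 19.1 kcal/mol at M06-2X/6-31G(d), 20.4 kcal/mol at PBE0-D3(BJ)/def2-TZVP and 24.3 kcal/mol at ωB97M-V/def2-TZVP.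

What does each of the others do against the level that produced the geometries? We take them one at a time. First, set against B3LYP-D3(BJ)/def2-SVP, B3LYP-D3(BJ)/def2-TZVP//B3LYP-D3(BJ)/def2-SVP raises the barrier, counted from the separated molecules, by 5.9 kcal/mol; both barriers are in electronic energy in the gas phase. Next, set against B3LYP-D3(BJ)/def2-SVP, M06-2X/6-31G(d)//B3LYP-D3(BJ)/def2-SVP raises the barrier, counted from the separated molecules, by 1.9 kcal/mol; both barriers are in electronic energy in the gas phase. And for our third comparison, set against B3LYP-D3(BJ)/def2-SVP, PBE0-D3(BJ)/def2-TZVP//B3LYP-D3(BJ)/def2-SVP raises the barrier, counted from the separated molecules, by 3.2 kcal/mol; both barriers are in electronic energy in the gas phase.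

Where does the step lead?

Our step has a -17.6 kcal/mol reaction energy at ωB97M-V/def2-TZVP//B3LYP-D3(BJ)/def2-SVP in the gas phase, in electronic energy, between the minima at the two ends of the path. It shows a -14.2 kcal/mol reaction energy at B3LYP-D3(BJ)/def2-SVP in the gas phase, in electronic energy, between the minima at the two ends of the path.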